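The bonds to be made, in `O=C1CC[N+:2](=[CH2:9])[N-:4]1.Clc1ccc(C[C:5]#[CH:6])cc1>>O=C1CC[N:2]2[CH2:9][C:5](Cc3ccc(Cl)cc3)=[CH:6][N:4]12`, are C9-C5 and N4-C6. The step drawn here, read from left to right, is a 1,3-dipolar cycloaddition of an azomethine imine to an alkyne.

What is the molecule on the left that holds N2 and N4? It is a five-membered ring of a carbonyl carbon, two methylene carbons, N2 and N4. N4 carries the formal negative charge and is bonded to the carbonyl carbon and to N2. N2 carries the formal positive charge and holds C9, an outer methylene carbon, by a double bond.

What is its partner? It is a terminal alkyne with a triple bond between C5 and C6. C6 bears one hydrogen. C5 bears a methylene group, which leads to a benzene ring with chlorine para to that group.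

What stands on the right? It is one neutral molecule: two five-membered rings fused along the nitrogen-nitrogen bond. The new ring runs through N2, C9, C5, C6 and N4.

What becomes of the multiple bonds? C9-N2 drops to a single bond, and C5-C6 drops to a double bond. No pair of atoms loses its connection altogether, and the formal charges on N2 and N4 are gone.

What sits at the reacting atoms in the product? C9 is a methylene carbon between N2 and C5. C5, the alkene carbon with the chlorobenzyl group, is bonded to C9. C6, the alkene carbon with the hydrogen, is bonded to N4, and N4 also holds the carbonyl carbon.

The geometries come from B3LYP-D3(BJ)/def2-SVP and stay the same at both levels; the comparison is of electronic energies in the gas phase; each reaction energy is taken between the separate, relaxed molecules of the two sides. This step's reaction energy is -61.9 kcal/mol at B3LYP-D3(BJ)/def2-SVP and -52.6 kcal/mol at B3LYP-D3(BJ)/def2-TZVP; the shift is +9.3 kcal/mol. Within the class, over 448 counted steps, the shift has its median at +9.2 kcal/mol; +8.2 kcal/mol to +10.2 kcal/mol holds eight of ten; among those counted, this step lies inside that span. With a further step of this class in hand, add 9.2 kcal/mol to the value at B3LYP-D3(BJ)/def2-SVP, and the result estimates that step's reaction energy at B3LYP-D3(BJ)/def2-TZVP; 1.0 kcal/mol is the margin (how far that span reaches from its median); it is the shift's spread that the margin measures: how near either level comes to the true value is another matter. On this step: -61.9 kcal/mol plus 9.2 kcal/mol gives -52.7 kcal/mol; the calculation at B3LYP-D3(BJ)/def2-TZVP has -52.6 kcal/mol; the two values lie 0.1 kcal/mol apart, inside the margin; taken over unchanged, the value at B3LYP-D3(BJ)/def2-SVP would lie 9.3 kcal/mol from the one at B3LYP-D3(BJ)/def2-TZVP.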